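`C[C:6]([O:8][CH2:7][C:2](c1cccnc1)=[CH2:5])=[S:1]`

The ring of atoms in which the bonds change holds six members, S1, C6, O8, C7, C2 and C5, in the rearrangement `C[C:6]([O:8][CH2:7][C:2](c1cccnc1)=[CH2:5])=[S:1]>>C[C:6](=[O:8])[S:1][CH2:5][C:2](c1cccnc1)=[CH2:7]`. The reactant carries these atoms as an open chain: S1 is doubly bonded to C6, C6 is singly bonded to O8, O8 to the methylene carbon C7, C7 to C2, and C2 is doubly bonded to the terminal methylene carbon C5. Two groups sit on this chain. C6 bears a methyl group. C2, the middle carbon of the unit C7, C2, C5, bears a pyridine ring, attached through the ring carbon separated from the ring nitrogen by one further carbon. The two ends of the chain meet as S1-C5 forms, and sulfur is now bound to the methylene carbon C5. Across the ring, O8-C7 breaks. C6-O8 rises to a double bond and S1-C6 drops to a single bond: C6 is now the carbonyl carbon of a thioester. In the carbon unit, C2-C5 drops to a single bond and C7-C2 rises to a double bond, and C7 is the new terminal methylene carbon.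

A card (the numbers of one class's reactions, counted together) of this reaction's class rests on 34 reactions that we have computed ourselves; each is, as drawn, a [3,3] rearrangement of an O-allylic thiono compound to the S-allylic thiolo compound, drawn as one step; they all start from an O-allyl thionoacetate with a group on the middle carbon of the allyl part; of each the card counts the path that passes through a chair-shaped saddle point. Electronic energies throughout, at ωB97M-V/def2-TZVP//B3LYP-D3(BJ)/def2-SVP in the gas phase; barriers are measured from the minimum at the reactant end of the path. Half of the card's barriers lie under 33.3 kcal/mol, half over it; the middle eight tenths reach from 32.5 kcal/mol to 35.9 kcal/mol. For a member left out, the estimate by the others' median lies 1.5 kcal/mol from its calculated barrier on the mean; it comes within two kcal/mol for 76% of the members. The card's estimate for this reaction, made without it, comes to 33.4 kcal/mol. This reaction's barrier from the calculation itself is 32.5 kcal/mol. This barrier lies at the lower edge of the span in which eight of ten of the card's barriers lie, within 0.1 kcal/mol of that end. The estimate is 0.9 kcal/mol too high; this miss is smaller than the card's mean error, 1.5 kcal/mol. At the saddle point, S1-C5: between 2.55 Å and 2.63 Å in eight of ten of the card's reactions, 2.59 Å by the card's estimate, 2.58 Å in the calculation; O8-C7: between 1.88 Å and 1.91 Å in eight of ten of the card's reactions, 1.89 Å by the card's estimate, 1.89 Å in the calculation.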